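At the reactant end of the path, before any bond has started to change, the step stands as drawn: `CC[C@H:6]1[CH2:4][CH:1]=[N:8]1>>CC/[CH:6]=[N:8]/[CH:1]=[CH2:4]`. As drawn, from left to right, this step is a four-electron ring opening of a 1-azetine.

The reactant is a four-membered ring of three carbons and one nitrogen, with one double bond in the ring. Read round by label, C1 is joined to C4 by a single bond and to N8 by a double bond, C4 is joined to C6 by a single bond, and C6 is joined to N8 by a single bond. Each of these atoms can be taken in turn for what it bears. C1 is an imine carbon with one hydrogen and no further group. C4 is a methylene carbon with two hydrogens and no further group. N8 carries neither hydrogen nor substituent. C6 is a saturated carbon with one hydrogen and an ethyl group, and it is the one stereocentre of the molecule, drawn with a defined configuration. The ethyl group is the only substituent on the ring; it stands on C6, so it is attached next to both N8 and C4. Its two carbons carry no labels, and none of its bonds changes in this step.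

The product is an open chain, an imine whose nitrogen bears a vinyl group. Its atoms run from the ethyl group through C6, N8 and C1 to C4. C6 now has the ethyl group, one hydrogen and a double bond to N8, so it is no longer a stereocentre. N8 is joined to C1 by a single bond, and C1 is joined to C4 by a double bond, which makes C4 the methylene end of the chain.

All four ring bonds of the reactant change on the way between these structures. C4-C6 breaks, and it is the one bond that breaks. C4-C1 rises to a double bond. N8-C6 rises to a double bond. C1-N8 drops to a single bond. No bond forms between atoms that were unconnected, and no hydrogen moves. The reactant and the product are isomers, with one double bond in the reactant and two in the product.

How far a bond has come means the share that it has made of its change in Wiberg bond order between the path's two ends; energies are electronic, at B3LYP-D3(BJ)/def2-SVP, in the gas phase, counted from the minimum at the reactant end of the path. 31.9 kcal/mol is the barrier, -8.2 kcal/mol the reaction energy. The saddle point in numbers: C4-C6 2.11 Å (bond order 0.58). The breaking bond has come 44% of its way at the saddle point; the 284 steps of its class computed alike show a median of 46%, eight of ten between 44% and 50%: this step lies at the lower edge of that span, within a point of its end. Of these steps the half with a reaction energy of -6.2 kcal/mol or under has its saddle points at a median of 45%, the other half at 47%: in this class the bonds have come less far at the saddle points of the more downhill steps; this step is of the more downhill half. Its class beside two others computed alike, in the order of their median reaction energies; each gives that median and the median of how far the bonds have come at the saddle points: 222 steps of the kind a diimide reduction of an alkene: -71.4 kcal/mol, 21%; 209 steps of the kind a four-electron ring opening of a 2H-oxete: -27.6 kcal/mol, 48%; this step's own class, 284 steps: -6.2 kcal/mol, 46%. Within 4 points of the median of this step's class: there lie eight of ten or more of its steps, and so much a next step of the class has to allow for; less far the more downhill that next step is.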